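A: How high is the barrier of this step, and how far does that number differ from one level of theory to another?

B: Start with the ring of atoms in which the bonds change, and take it from the step as drawn: `[N-:8]=[N+:6]=[O:2].c1cc([C:3]#[CH:1])ccn1>>c1cc(-[c:3]2[n:8][n:6][o:2][cH:1]2)ccn1`. At the saddle point O2, N6, N8, C3 and C1 make up a ring of five reacting atoms. In `[N-:8]=[N+:6]=[O:2]` the two ends are O2 and N8. In `[CH:1]#[C:3]c1ccncc1` the two alkyne carbons are C1, which carries the hydrogen, and C3, which bears the pyridine ring. Two bonds form, O2-C1 and N8-C3, and the drawn product keeps C1-C3, O2-N6 and N6-N8 as links of its new ring. As drawn, from left to right, this step is a 1,3-dipolar cycloaddition of nitrous oxide to an alkyne.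

The saddle point and the minima on both sides were optimised at B3LYP-D3(BJ)/def2-SVP, and every other level is a single point on those geometries. That leaves two open questions. Which way does each change of level shift the barrier, and by how much? And what is the barrier at each level?

For the energies, barriers are counted from the separated molecules; unless something else is named they are given in electronic energy, in the gas phase, at B3LYP-D3(BJ)/def2-SVP. Take the shifts now, beginning with the two levels that share the basis set of the geometry's own level. In electronic energy in the gas phase, the change from B3LYP-D3(BJ)/def2-SVP to B3LYP/def2-SVP//B3LYP-D3(BJ)/def2-SVP raises the barrier, counted from the separated molecules, by 4.4 kcal/mol. With another functional on that same basis set, in electronic energy in the gas phase, the change from B3LYP-D3(BJ)/def2-SVP to ωB97X-D/def2-SVP//B3LYP-D3(BJ)/def2-SVP raises the barrier, counted from the separated molecules, by 4.6 kcal/mol. The remaining level has both another functional and another basis set, and here in electronic energy in the gas phase, the change from B3LYP-D3(BJ)/def2-SVP to PBE0-D3(BJ)/def2-TZVP//B3LYP-D3(BJ)/def2-SVP raises the barrier, counted from the separated molecules, by 3.0 kcal/mol.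

Now the barriers themselves, in the same order. The starting point is a 24.6 kcal/mol barrier in electronic energy above the separated molecules at B3LYP-D3(BJ)/def2-SVP in the gas phase. The first of the other levels gives a 29.0 kcal/mol barrier in electronic energy above the separated molecules at B3LYP/def2-SVP//B3LYP-D3(BJ)/def2-SVP in the gas phase. Next comes a 29.2 kcal/mol barrier in electronic energy above the separated molecules at ωB97X-D/def2-SVP//B3LYP-D3(BJ)/def2-SVP in the gas phase. The last of them gives a 27.6 kcal/mol barrier in electronic energy above the separated molecules at PBE0-D3(BJ)/def2-TZVP//B3LYP-D3(BJ)/def2-SVP in the gas phase.

What about the two ends of the step, the separated reactants and the product? The geometry's own level gives a reaction energy of -44.7 kcal/mol in electronic energy between the separate, relaxed molecules of the two sides at B3LYP-D3(BJ)/def2-SVP in the gas phase. The first of the other levels gives a reaction energy of -40.5 kcal/mol in electronic energy between the separate, relaxed molecules of the two sides at B3LYP/def2-SVP//B3LYP-D3(BJ)/def2-SVP in the gas phase. Next comes a reaction energy of -48.2 kcal/mol in electronic energy between the separate, relaxed molecules of the two sides at ωB97X-D/def2-SVP//B3LYP-D3(BJ)/def2-SVP in the gas phase. The last of them gives a reaction energy of -47.1 kcal/mol in electronic energy between the separate, relaxed molecules of the two sides at PBE0-D3(BJ)/def2-TZVP//B3LYP-D3(BJ)/def2-SVP in the gas phase.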